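In `C=[CH:5][CH:2](N)[N:9]=[O:8]` the carbon C2 carries three groups besides its hydrogen: an amino group, the vinyl group through C5, and the nitroso group through N9, which is drawn with a double bond to O8. The product `C=[CH:5]/[N+:9]([O-:8])=[CH:2]/N` has the same atoms arranged differently. The vinyl carbon C5 now sits on N9, the nitrogen bears a formal positive charge, O8 a formal negative one, and C2 keeps only its amino group and its hydrogen as substituents.

Reading the two drawings against each other gives the changes. C5-N9 forms. C2-C5 breaks. C2-N9 rises to a double bond, and N9-O8 drops to a single bond. The vinyl group thus moves from a carbon to the neighbouring nitrogen, and at the saddle point the reacting atoms C2, C5 and N9 form a ring of three atoms.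

The saddle point and the minima on both sides of it were optimised at B3LYP-D3(BJ)/def2-SVP; every other level enters as a single point on those geometries. Two questions are then open. How high is the barrier of this shift at the level of the geometries, and how much does the number move when the level is changed? On conventions: unless something else is named, an energy here is an electronic energy at B3LYP-D3(BJ)/def2-SVP in the gas phase, and a barrier is counted from the minimum at the reactant end of the path.

For the climb from `C=CC(N)N=O` the calculation gives a 32.5 kcal/mol barrier in electronic energy above the minimum at the reactant end of the path at B3LYP-D3(BJ)/def2-SVP in the gas phase, and the step ends with a reaction energy of -12.6 kcal/mol in electronic energy between the minima at the two ends of the path at B3LYP-D3(BJ)/def2-SVP in the gas phase. What does the dispersion term contribute? Leaving it out yields a 32.0 kcal/mol barrier in electronic energy above the minimum at the reactant end of the path at B3LYP/def2-SVP//B3LYP-D3(BJ)/def2-SVP in the gas phase; at B3LYP-D3(BJ)/def2-SVP, in electronic energy, the D3(BJ) dispersion term moves the barrier, counted from the minimum at the reactant end of the path, by 0.5 kcal/mol, which counts as about the same.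

Next comes the first of the two levels with the other basis set, where the same saddle point has a 34.0 kcal/mol barrier in electronic energy above the minimum at the reactant end of the path at M06-2X/def2-TZVP//B3LYP-D3(BJ)/def2-SVP in the gas phase. Against the level of the geometries, going from B3LYP-D3(BJ)/def2-SVP to M06-2X/def2-TZVP//B3LYP-D3(BJ)/def2-SVP, in electronic energy in the gas phase, raises the barrier, counted from the minimum at the reactant end of the path, by 1.5 kcal/mol. The accompanying value for the whole step is a reaction energy of -10.8 kcal/mol in electronic energy between the minima at the two ends of the path at M06-2X/def2-TZVP//B3LYP-D3(BJ)/def2-SVP in the gas phase.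

The remaining level returns a 35.9 kcal/mol barrier in electronic energy above the minimum at the reactant end of the path at ωB97M-V/def2-TZVP//B3LYP-D3(BJ)/def2-SVP in the gas phase, beside a reaction energy of -8.4 kcal/mol in electronic energy between the minima at the two ends of the path at ωB97M-V/def2-TZVP//B3LYP-D3(BJ)/def2-SVP in the gas phase. As for the shift, going from B3LYP-D3(BJ)/def2-SVP to ωB97M-V/def2-TZVP//B3LYP-D3(BJ)/def2-SVP, in electronic energy in the gas phase, raises the barrier, counted from the minimum at the reactant end of the path, by 3.4 kcal/mol.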